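In `[Cl:6][C:5][Cl:4].FC(F)(F)OC[C:2]#[CH:7]>>FC(F)(F)OC[C:2]1=[CH:7][C@:5]1([Cl:6])[Cl:4]` you have two bonds to make, C5-C7 and C5-C2, and C7-C2 is a triple bond on the left and a double bond on the right. The step drawn here, read from left to right, is an addition of a singlet carbene to an alkyne (a cyclopropene forms).

What are the two molecules? The carbene is `[Cl:6][C:5][Cl:4]`, dichlorocarbene. Its carbon, C5, carries two chlorine atoms, Cl4 and Cl6, and nothing else, and you count two bonds at C5 and no formal charge on any atom. The alkyne is `[CH:7]#[C:2]COC(F)(F)F`. Where is its triple bond? Between C2 and C7, at the end of the chain: C7 bears a hydrogen atom, and C2 bears a methylene group. What hangs on that methylene group? An oxygen atom, and on the oxygen a trifluoromethyl group. All three fluorine atoms stand on that terminal carbon, so neither alkyne carbon carries a halogen.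

Does any bond break in this step? None does: every atom of both molecules is still there in the product, and the two chlorine atoms stay on C5.

What is new in the product? A three-membered ring: the molecule is a cyclopropene. C2, C7 and C5 are the atoms of that ring. C5 now bears two chlorine atoms and two ring bonds, and the double bond between C2 and C7 stands in the ring, with the hydrogen atom on C7 and the methylene group on C2.

Geometries from B3LYP-D3(BJ)/def2-SVP; on them electronic energies in the gas phase, barriers from the complex of the two partners. The two molecules first bind to a complex that lies 5.7 kcal/mol below them at B3LYP-D3(BJ)/def2-SVP; the saddle point lies above that complex and 0.5 kcal/mol below the separated molecules: hence the barriers here count from the complex. Keep basis-set superposition in mind: with a double-zeta basis, partners that sit close use each other's basis functions, so the complex and the saddle point both come out a few kcal/mol too low relative to the separated molecules. This step's barrier is 5.2 kcal/mol at B3LYP-D3(BJ)/def2-SVP and 6.1 kcal/mol at B3LYP-D3(BJ)/def2-TZVP: it moves by +0.9 kcal/mol. For that change the class's median is +0.6 kcal/mol over 111 steps computed alike; eight of ten lie between 0.0 kcal/mol and +1.1 kcal/mol; this step lies inside that span. The barrier at B3LYP-D3(BJ)/def2-SVP with the class's median added came within 0.6 kcal/mol of the barrier at B3LYP-D3(BJ)/def2-TZVP in eight of ten or more of these steps: allow for as much on a next step of the class. For this step the sum is 5.8 kcal/mol and the barrier at B3LYP-D3(BJ)/def2-TZVP 6.1 kcal/mol: 0.3 kcal/mol apart, within the allowance; without the median added the miss is 0.9 kcal/mol; this step is one of the 111 steps counted.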